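Which atoms join in this step, and what does each of them carry?

Let us take the step as drawn: `C[C:5]#[N+:6][S-:1].COC(=O)[C:7]#[N:3]>>COC(=O)[c:7]1[s:1][n:6][c:5](C)[n:3]1`. As drawn, from left to right, this step is a 1,3-dipolar cycloaddition of a nitrile sulfide to a nitrile.

Start with what sits on the reacting atoms. On the left, C5 carries a methyl group and is triply bonded to N6, which bears a formal positive charge. N6 is also bonded to S1, the end atom of the chain, which bears a formal negative charge. In the partner, C7 is triply bonded to N3, and its other neighbour is the carbonyl carbon of a methyl ester group. N3 has C7 as its one neighbour.

The right side is a single neutral molecule, built on a five-membered ring of one sulfur, two nitrogens and two carbons. The new bonds are C5-N3 and S1-C7, one at each end of the two partners. C5-N6 drops from a triple to a double bond, and N3-C7 drops from a triple to a double bond as well. No link between two atoms is lost outright. The formal charges on N6 and S1 are gone in the product.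

By reaction energy is meant the difference between the separate, relaxed molecules of the two sides; one set of geometries, optimised at B3LYP-D3(BJ)/def2-SVP, serves both levels; all energies are electronic energies in the gas phase. For this step the calculation gives a reaction energy of -57.7 kcal/mol at M06-2X/def2-TZVP and of -62.6 kcal/mol at ωB97M-V/def2-TZVP, a shift of -4.9 kcal/mol. In this class, with 61 steps counted, shifts run from -5.6 kcal/mol to -4.2 kcal/mol in eight cases of ten, with a median of -5.0 kcal/mol; this step is among those counted and lies inside that span. For a further step of this class, the estimate of the reaction energy at ωB97M-V/def2-TZVP is the value at M06-2X/def2-TZVP less 5.0 kcal/mol, usually to within 0.8 kcal/mol (how far that span reaches from its median); it is the shift's spread that the margin measures: how near either level comes to the true value is another matter. On this step: -57.7 kcal/mol less 5.0 kcal/mol gives -62.7 kcal/mol; the value computed at ωB97M-V/def2-TZVP is -62.6 kcal/mol, 0.1 kcal/mol away, inside the margin.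

How often such an estimate holds was counted on some computed cases of the class; for further cases it may hold less often.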